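Start at the reactant end of the path, with every bond as drawn on the left of this reaction: `O=[N+]([O-])c1cccc([C:4]#[N+:6][O-:8])c1.FC(F)(F)[C:7]#[CH:3]>>O=[N+]([O-])c1cccc(-[c:4]2[n:6][o:8][cH:3][c:7]2C(F)(F)F)c1`. The step drawn here, read from left to right, is a 1,3-dipolar cycloaddition of a nitrile oxide to an alkyne.

Take the left side. One partner is `O=[N+]([O-])c1cccc([C:4]#[N+:6][O-:8])c1`, a benzene ring with a nitro group on one carbon and, two ring positions along, the chain of C4, N6 and O8. C4 is attached to the ring and triply bonded to N6. N6 carries the formal plus charge, and O8, attached to N6, carries the formal minus charge. The other partner is `[CH:3]#[C:7]C(F)(F)F`, a small alkyne. C7 carries the trifluoromethyl group, C3 carries one hydrogen, and a triple bond joins the two.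

Now the right side. The drawing has two new bonds: C4-C7 forms and O8-C3 forms. C4, N6, O8, C3 and C7 close into a ring of five atoms, attached to the benzene ring through C4. The hydrogen stays on C3 and the trifluoromethyl group stays on C7, so the trifluoromethyl group ends up on the ring carbon next to the one carrying the nitrophenyl group. The nitro group appears unchanged on the right.

From a calculation on this step I want a few plain things: where the top of the climb lies, how high it is, and how the two ends compare. For everything that comes, energies are given in electronic energy at B3LYP-D3(BJ)/def2-SVP in the gas phase and a barrier is counted from the complex of the two partners, unless something else is named. Alongside that, the bond orders are of Wiberg's kind, in the IAO basis.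

The atoms to watch are C4 and C7, and O8 and C3, the two pairs that have to join. In the calculation, at 3% of the stretch of the path in which the bonds change, the electronic energy at B3LYP-D3(BJ)/def2-SVP in the gas phase is 10.0 kcal/mol above the complex of the two partners, with C4-C7 at 2.59 Å (bond order 0.07), O8-C3 at 2.44 Å (0.08).

Where does the transition state lie? The transition state lies at 28% of the stretch of the path in which the bonds change. How does that place it, early or late? Early or late is judged here by the bond orders: on average the two forming bonds have come 20% of their way at the transition state (early under 40%, late over 60%), which makes it early; the place on the way, in per cent of the stretch, is a second measure.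

How high is that transition state for a chemist planning this step? The calculation gives a 14.3 kcal/mol barrier at B3LYP-D3(BJ)/def2-SVP in the gas phase, in electronic energy, above the complex of the two partners. Beside it stands a 16.3 kcal/mol barrier at ωB97M-V/def2-TZVP//B3LYP-D3(BJ)/def2-SVP in the gas phase, in electronic energy, above the complex of the two partners. The path runs in one stage.

Now turn to the two new bonds, C4-C7 and O8-C3: at 74% of the stretch of the path in which the bonds change, the electronic energy at B3LYP-D3(BJ)/def2-SVP in the gas phase is 24.8 kcal/mol below the complex of the two partners, with C4-C7 at 1.77 Å (bond order 0.90), O8-C3 at 1.70 Å (0.85). The point at 74% of that stretch is not the path's end: its energy stands 54.4 kcal/mol above the minimum at the product end of the path. The step as drawn comes with a -79.2 kcal/mol reaction energy at B3LYP-D3(BJ)/def2-SVP in the gas phase, in electronic energy, between the minima at the two ends of the path.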